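In `C[C:1](=[O:5])/[CH:6]=[CH:3]\[O:9][SiH2:8]c1ccccn1>>C/[C:1]([O:5][SiH2:8]c1ccccn1)=[CH:6]/[CH:3]=[O:9]`, the bond to be made is O5-Si8 and the bond to be broken is O9-Si8. Both bonds lie at the silicon atom Si8, which also carries two hydrogens and a pyridine ring, attached through the ring carbon next to the ring nitrogen. None of these three substituents changes as drawn.

Read from the left, the reactant is a ketone: C1 bears the methyl group and the doubly bonded oxygen O5. C1 is joined to C6, C6 is doubly bonded to C3, and C3 bears O9, the oxygen attached to silicon. As drawn, C1 and O9 stand on the same side of the C6-C3 double bond. The five atoms O5, C1, C6, C3 and O9 form one chain, and its two oxygen ends are the two positions that Si8 occupies in the drawn structures.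

A count of valences along this chain gives the remaining changes. O9 gives up silicon and stays neutral as an oxygen with one neighbour, so C3-O9 rises to a double bond. C3 has room for that bond once C6-C3 drops to a single bond. C1-C6 rises to a double bond. O5-C1 drops to a single bond, and C1 has four bonds in the product as well. O5 then has its second bond to silicon.

The product is an aldehyde at C3, and C1 now bears the methyl group and the silylated oxygen O5. As drawn, O5 and C3 stand on the same side of the C1-C6 double bond. Neither end carries a formal charge, and the carbon chain stays intact. How high is the saddle point between these two isomers?

No structure was relaxed in a solvent: each number there rests on single points at the gas-phase geometries and is set against the gas phase; energies are electronic, at B3LYP-D3(BJ)/def2-SVP, the barrier counted from the minimum at the reactant end of the path; 0.5 kcal/mol or less counts as about the same. For the transfer of Si8 from O9 to O5, the calculation gives a barrier of 6.4 kcal/mol in the gas phase. In the conductor-like model acetonitrile lowers the barrier by 2.2 kcal/mol and toluene lowers it by 1.1 kcal/mol. In SMD acetonitrile lowers the barrier by 2.4 kcal/mol and toluene lowers it by 0.9 kcal/mol. The conductor-like model and SMD lie within 0.5 kcal/mol of each other in the barrier, for each solvent. The charges are IAO charges. The labelled atoms are the ketone oxygen O5, the chain carbons C1, C6 and C3, the oxygen O9 and the silicon Si8; at them O5-Si8 forms, O9-Si8 breaks, C1-C6 rises to a double bond, C3-O9 rises to a double bond, O5-C1 drops to a single bond and C6-C3 drops to a single bond. Signs aside, the labelled atoms bear about as much charge at the transition state as at the reactant end of the path. Take 100 steps computed alike whose labelled atoms bear about as much charge, signs aside, at the transition state: acetonitrile in the conductor-like model lowers the barrier in 46 of them, leaves it about the same in 36 and raises it in 18; this step is among the 46 with the lower barrier; in SMD acetonitrile lowers this step's barrier.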